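Here is today's step, with the labels you will need: `COC(=O)[C:8]1=[C:7](c2ccoc2)[C@@H:2]2CC[C@H:6]1[C:4]2=[O:3]>>COC(=O)[C:8]1=[CH:6]CC[CH:2]=[C:7]1c1ccoc1.[C-:4]#[O+:3]`. The forecaster pictured the one-carbon bridge leaving in a single concerted event. As drawn, from left to right, this step is a cheletropic loss of carbon monoxide from a cyclic ketone to a diene.

Now read the left side with me. C4 carries O3 and is bonded to C2 and C6, the two bridgeheads. Two methylene groups link C2 and C6 along one edge of the frame, and C7 and C8 link them along the other. C7 carries the furan ring and sits next to C2, while C8 carries the ester group and sits next to C6. On the right side, C2-C7 rises to a double bond, C8-C6 rises to a double bond, C4-O3 rises to a triple bond and C7-C8 drops to a single bond.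

What would you reason from this alone? The forecaster reasoned that carbon monoxide would be a very stable molecule to release, and that the new diene would gain conjugation. It expected the ester group and the furan ring to lower the barrier somewhat, because both should stabilise the diene taking shape. The forecaster inferred a single figure for the barrier in enthalpy from these thoughts.

And the geometry? The forecaster thought that the two bridgeheads would be inequivalent, since one would lie beside the furan-bearing carbon and the other beside the ester-bearing carbon. It expected C2-C4 to stretch a little further than C6-C4. Both bonds should be clearly elongated relative to a normal single bond. Such stretching should put the transition state around the middle of the path, neither early nor late.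

Let us go to the calculation, and begin with the height of the climb. Barriers are counted from the reactant at its lowest located minimum; unless something else is named they are given in enthalpy, in the gas phase, at PBE0-D3(BJ)/def2-TZVP//B3LYP-D3(BJ)/def2-SVP. The climb comes out as a barrier of 41.3 kcal/mol in enthalpy above the reactant at its lowest located minimum at PBE0-D3(BJ)/def2-TZVP//B3LYP-D3(BJ)/def2-SVP in the gas phase. The blind forecast of 31.0 kcal/mol for the barrier in enthalpy above the reactant at its lowest located minimum at PBE0-D3(BJ)/def2-TZVP//B3LYP-D3(BJ)/def2-SVP in the gas phase lies 10.3 kcal/mol under the calculated value. And the step as a whole? Between its two sides stands a 19.9 kcal/mol reaction energy in enthalpy between the separate, relaxed molecules of the two sides at PBE0-D3(BJ)/def2-TZVP//B3LYP-D3(BJ)/def2-SVP in the gas phase.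

How do the two bonds to the bridge look? For the C2 side, compare C2-C4 at 1.55 Å at the reactant end of the path with C2-C4 at 2.16 Å at the transition state. The forecast of 2.20 Å for C2-C4 is 0.04 Å longer than the calculated value and counts as a hit. The C6 side gives C6-C4 at 1.54 Å at the reactant end of the path beside C6-C4 at 2.07 Å at the transition state. The forecast of 2.12 Å for C6-C4 is 0.05 Å longer than the calculated value and counts as a hit.

What motion carries the molecule across the top? The optimised structure has a single imaginary frequency of 477i cm-1. C2-C4 makes up 41% of the stretching of the two breaking bonds in the imaginary mode, and C6-C4 makes up 59% of the stretching of the two breaking bonds in the imaginary mode. Along the path the bonds change in one stage.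

Now turn to the bonding itself. Bond orders are Wiberg bond orders in the IAO basis and charges are IAO charges, at B3LYP-D3(BJ)/def2-SVP. Around the ring you find C2-C7 with a bond order of 1.38 at the transition state, C8-C6 with a bond order of 1.34 and C7-C8 with a bond order of 1.30. The departing carbonyl unit has C4-O3 with a bond order of 2.25. The two bonds that break stand at C2-C4 with a bond order of 0.35 and C6-C4 with a bond order of 0.41.

What about the charges? For the bridge carbon, set 0.40 e on C4 at the reactant end of the path beside 0.20 e on C4 at the transition state. One ring end shows -0.16 e on C2 at the reactant end of the path beside -0.12 e on C2 at the transition state. The other shows -0.16 e on C6 at the reactant end of the path beside -0.08 e on C6 at the transition state.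

One question remains for you: how far along the path does the saddle point lie? C2-C4 has made 61% of its change in bond order, and C6-C4 has made 56% of its change in bond order. The two breaking bonds have made 58% of their change in bond order on average. The blind forecast that the transition state would be central holds: this is a central transition state. For steps of this kind the more reliable ωB97M-V/def2-TZVP puts the reaction energy about 10 kcal/mol lower than PBE0-D3(BJ)/def2-TZVP does, which would make it about +10 kcal/mol in enthalpy for this step.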